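Look at the two partners as drawn. The nitrone `C/[N+:7]([O-:9])=[CH:3]/c1ccccc1Cl` has its carbon C3 bonded to an ortho-chlorophenyl ring and to one hydrogen, while N7, next door, carries a methyl group and the oxygen O9. The alkyne `c1coc([C:5]#[CH:8])c1` has a furan ring on C5, and its other end, C8, bears a hydrogen and nothing else. One end of the triple bond is substituted and the other is bare, and the nitrone offers two different ends, C3 and O9. That gives two ways to join the molecules.

One fork is the substituted carbon at carbon path, `C/[N+:7]([O-:9])=[CH:3]/c1ccccc1Cl.c1coc([C:5]#[CH:8])c1>>C[N:7]1[O:9][CH:8]=[C:5](c2ccco2)[C@@H:3]1c1ccccc1Cl`. In it C3-C5 forms and O9-C8 forms. The other fork is the substituted carbon at oxygen path, `C/[N+:7]([O-:9])=[CH:3]/c1ccccc1Cl.c1coc([C:5]#[CH:8])c1>>C[N:7]1[O:9][C:5](c2ccco2)=[CH:8][C@H:3]1c1ccccc1Cl`. In it C3-C8 forms and O9-C5 forms. On either path C3-N7 drops to a single bond and C5-C8 drops from a triple to a double bond. Either product is a five-membered ring that holds N7 and O9 side by side. The furan ring ends up on the carbon next to C3 in one product and on the carbon next to O9 in the other.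

The forecaster reasoned that O9 would be the most electron-rich site of the nitrone. The forecaster reasoned that the furan ring would leave the largest acceptor coefficient on the bare carbon C8. The forecaster argued that the best orbital match would pair C3 with C8 and O9 with C5. The forecaster argued as well that bringing C5 onto C3 would force the furan and the chlorophenyl ring together. Putting C8 at C3 should let the furan ring sit beside the small oxygen end. A partial charge on the alkyne carbon remote from the new carbon-carbon bond should be better stabilized on the carbon holding the furan ring. The forecaster expected that the substituted carbon at oxygen path would have the lower barrier, and that the margin would be moderate.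

For the energies, here the level is ωB97M-V/def2-TZVP//B3LYP-D3(BJ)/def2-SVP in the gas phase, energies are told in electronic energy and a barrier is measured from the separated molecules, save where something else is named. The blind forecast that the substituted carbon at oxygen path would have the lower barrier does not hold: the barrier in electronic energy above the separated molecules at ωB97M-V/def2-TZVP//B3LYP-D3(BJ)/def2-SVP in the gas phase on the substituted carbon at carbon path, 12.7 kcal/mol, is lower than that on the substituted carbon at oxygen path, 14.1 kcal/mol. The size of the gap: the blind forecast of 2.5 kcal/mol for the gap by which the substituted carbon at oxygen path would lie below the other, both barriers taken in electronic energy above the separated molecules at ωB97M-V/def2-TZVP//B3LYP-D3(BJ)/def2-SVP in the gas phase, came out 3.9 kcal/mol too large.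

Now for the saddle points, where on each fork the reacting atoms form a ring of five atoms. The bond orders are of Wiberg's kind, in the IAO basis, at B3LYP-D3(BJ)/def2-SVP. Start with the fork that sends C5 to C3: the optimised structure has lengths of 2.30 Å for C3-C5 and 1.93 Å for O9-C8 at the transition state of the substituted carbon at carbon path. C3-C5 has made 28% of its change in bond order, and O9-C8 has made 38% of its change in bond order. The other fork sends C8 to C3, and there the optimised structure has lengths of 2.12 Å for C3-C8 and 2.19 Å for O9-C5 at the transition state of the substituted carbon at oxygen path. C3-C8 has made 38% of its change in bond order, and O9-C5 has made 26% of its change in bond order. The transition state is early in both paths.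

Setting the two saddle points side by side, the barrier in electronic energy above the separated molecules at ωB97M-V/def2-TZVP//B3LYP-D3(BJ)/def2-SVP in the gas phase of the substituted carbon at carbon path lies 1.4 kcal/mol below that of the substituted carbon at oxygen path. The substituted carbon at carbon path is favoured over the substituted carbon at oxygen path, of the paths computed. For the two ring products, the reaction energy in electronic energy between the separate, relaxed molecules of the two sides at ωB97M-V/def2-TZVP//B3LYP-D3(BJ)/def2-SVP in the gas phase on the substituted carbon at oxygen path, -50.4 kcal/mol, and that on the substituted carbon at carbon path, -50.0 kcal/mol, are about the same. The geometry method has its own energies as well, and there the barrier in electronic energy above the separated molecules at B3LYP-D3(BJ)/def2-SVP in the gas phase on the substituted carbon at oxygen path, 9.9 kcal/mol, is higher than that on the substituted carbon at carbon path, 8.2 kcal/mol.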